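Which bonds have to be made and broken in `Cl[C@H:6]1[CH:2]=[CH:7][CH2:9]1>>Cl/[CH:6]=[CH:2]/[CH:7]=[CH2:9]`?

The step drawn here, read from left to right, is an electrocyclic ring opening of a cyclobutene.

Of the four bonds that change, one is lost: C6-C9 breaks. The other three stay between the same pairs of atoms and change their order. C6-C2 rises to a double bond, C7-C9 rises to a double bond, and C2-C7 drops to a single bond. No bond forms between atoms that were apart in the reactant.

What, then, is the reactant? It is a chlorocyclobutene, a carbon ring of four atoms that runs C6, C2, C7, C9 and closes back on C6. Its one double bond lies between C2 and C7. C6 and C9 are the two saturated ring carbons, neighbours in the ring, and each of them is also bonded to one end of that double bond.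

What sits on these four atoms? C6 bears the chlorine and one hydrogen, and it is drawn as a stereocentre of defined configuration. C9 is a methylene carbon with two hydrogens. C2 and C7 bear one hydrogen each. The chlorine is the one substituent in the molecule.

What is new in the product? The ring is gone, and an open chain of four carbons stands in its place: a chlorobutadiene with two double bonds, joined through C2-C7. C6 is now a chlorine-bearing alkene carbon and no longer a stereocentre, and C9 is a terminal methylene. Across the C6-C2 double bond, the chlorine and C7 are drawn trans.

Both barriers are electronic energies in the gas phase, counted from the reactant at its lowest located minimum, on geometries from B3LYP-D3(BJ)/def2-SVP. Between B3LYP/def2-SVP and B3LYP-D3(BJ)/def2-SVP this step's barrier moves by -0.2 kcal/mol: from 30.3 kcal/mol to 30.1 kcal/mol. The 208 steps of its class computed alike show -0.7 kcal/mol in the median for that change, eight of ten between -1.0 kcal/mol and +0.1 kcal/mol: this step lies inside that span. What to allow for on a next step of this class computed alike: 0.8 kcal/mol around the barrier at B3LYP/def2-SVP with the class's median added, as in eight of ten or more of these steps. Held against this step: the sum, 29.6 kcal/mol, lies 0.5 kcal/mol from the barrier at B3LYP-D3(BJ)/def2-SVP, 30.1 kcal/mol: inside the allowance.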